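Notes on one swap at one carbon, starting from the drawings. The cyanomethyl member runs as `N#CC[C:6]#[N+:2][S-:7].CC[C:5](C=O)=[CH2:9]>>CC[C@:5]1(C=O)[C:6](CC#N)=[N:2][S:7][CH2:9]1`, and the hydrogen member runs as `[CH:6]#[N+:2][S-:7].CC[C:5](C=O)=[CH2:9]>>CC[C@@:5]1(C=O)[CH:6]=[N:2][S:7][CH2:9]1`. The alkene partner is the same in both, `[CH2:9]=[C:5](C=O)CC`: C5 carries an ethyl group and a formyl group, and C9 is a methylene end. The other partner is a chain of three atoms, C6, N2 and S7, with a triple bond between C6 and N2, a formal plus on N2 and a formal minus on S7.

Reading across the arrow, two bonds form, C6-C5 and S7-C9. C5-C9 drops to a single bond, and C6-N2 goes from triple to double as drawn. The drawn product has a five-membered ring.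

The one change sits on C6: a hydrogen in one member, a cyanomethyl group in the other. C6 gains a bond in this step, and the varied group stands directly on it. The cyano group itself stands one methylene away from C6. Everything else in the drawings stays the same, apart from the handedness drawn at C5 in the products, which is arbitrary, since each reaction gives both enantiomers.

Open questions for this pair. What does the swap do to the barrier? Has C6-C5, the bond at the varied carbon, come further in one member? And S7-C9, at the other end of the chain? Does the charge on the chain ends differ?

Barrier to begin with, and one convention for all the energies here: energies are given in electronic energy at ωB97M-V/def2-TZVP//B3LYP-D3(BJ)/def2-SVP in the gas phase, unless something else is named, and a barrier is counted from the separated molecules. For this pair, from the hydrogen member to the cyanomethyl member the barrier in electronic energy above the separated molecules at ωB97M-V/def2-TZVP//B3LYP-D3(BJ)/def2-SVP in the gas phase goes down by 4.7 kcal/mol, from 5.9 kcal/mol to 1.2 kcal/mol.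

Now the two transition states, with one more convention for bonds and charges: by bond order is meant the Wiberg bond order in the IAO basis, by charge the IAO charge, at B3LYP-D3(BJ)/def2-SVP. Where on the path does each one stand? In the calculation, the transition state is early in both members.

Next come the new bonds one at a time, C6-C5 and then S7-C9, along with the alkene carbons they reach. Setting the members side by side, the two members are about the same in the share of its change in bond order that C6-C5 has made, the share of its change in bond order that S7-C9 has made, the charge on C5 and the charge on C9, all at the transition state.

That leaves the chain ends. At the carbon that carries the varied group, the charge on C6 at the transition state of the cyanomethyl member, 0.13 e, is more positive than that at the transition state of the hydrogen member, -0.03 e. Moving along the chain to the sulfur end, the charge on S7 at the transition state of the cyanomethyl member, 0.10 e, is more positive than that at the transition state of the hydrogen member, 0.07 e.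

Where does the step end up in each member? From the relaxed structures, the reaction energy in electronic energy between the separate, relaxed molecules of the two sides at ωB97M-V/def2-TZVP//B3LYP-D3(BJ)/def2-SVP in the gas phase for the hydrogen member, -47.9 kcal/mol, is higher than that for the cyanomethyl member, -52.5 kcal/mol.

One more look at the barrier pair, for comparison with the figures above: the barrier in electronic energy above the separated molecules at B3LYP-D3(BJ)/def2-SVP in the gas phase for the cyanomethyl member, -3.3 kcal/mol, is lower than that for the hydrogen member, 2.0 kcal/mol.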